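Student: How do I work out what happens in this acyl shift, and how high does the saddle point sit?

Here is the problem in full. Take the reaction `C[C:7](=O)[NH:2]/[C:9](O)=[CH:8]\O>>[H]/[N:2]=[C:9](\O)[CH:8](O)[C:7](C)=O`. How high is the barrier, and where between reactant and product does the transition state stand? Unless something else is named, an energy here is an electronic energy at B3LYP-D3/TZVP in the gas phase, and a barrier is counted from the reactant as the data set optimised it on its own. The energies are the RGD1 data set's own, at B3LYP-D3/TZVP; the set assigned the saddle point to this reaction with a trained classifier and reports no path followed from it at a DFT level; bond orders and charges are ours, at B3LYP-D3(BJ)/def2-SVP on the data set's geometries.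

Tutor: Begin with the two drawings. In the reactant the acetyl carbon C7 is bonded to the nitrogen N2, and N2 is bonded to C9, which carries a hydroxyl group and a double bond to C8. C8 carries a hydrogen and a second hydroxyl group. In the product the acetyl group stands on C8, and N2 keeps its hydrogen.

Which bonds differ between the drawings? C7-C8 forms. N2-C7 breaks. N2-C9 rises to a double bond. C9-C8 drops to a single bond. No hydrogen changes its place, so the whole step is the shift of the acetyl group between N2 and C8.

What shape does the saddle point have? C7 has to be in contact with both N2 and C8, and these two are joined through C9, so the reacting atoms C7, N2, C9 and C8 form a ring of four atoms.

How close is C7 to each of its two partners there? The calculation gives lengths of 2.01 Å for C7-C8 and 1.54 Å for N2-C7 at the transition state.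

How far has each bond changed? A word on terms: by bond order is meant the Wiberg bond order in the IAO basis, by charge the IAO charge, at B3LYP-D3(BJ)/def2-SVP on the data set's geometries. For the two bonds to the acetyl carbon the calculation gives a C7-C8 bond order of 0.46 at the transition state and an N2-C7 bond order of 0.80. On the share of the change: C7-C8 has made 47% of its change in bond order, and N2-C7 has made 36% of its change in bond order. What of the two bonds in the backbone? The calculation gives an N2-C9 bond order of 1.46 and a C9-C8 bond order of 1.14.

Where does that place the transition state? On the average, the two forming and breaking bonds have made 41% of their change in bond order on average, and the transition state is central.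

How do the two sides compare in energy? The calculation gives a reaction energy of -1.2 kcal/mol in electronic energy at B3LYP-D3/TZVP in the gas phase (between the molecules of the two sides, each as the data set optimised it on its own).

How high is the climb? For this four-membered arrangement the calculation gives a 48.8 kcal/mol barrier in electronic energy at B3LYP-D3/TZVP in the gas phase (above the reactant as the data set optimised it on its own). For the way back it gives a reverse barrier of 50.0 kcal/mol in electronic energy at B3LYP-D3/TZVP in the gas phase (above the product as the data set optimised it on its own).

In short: a barrier of 48.8 kcal/mol in electronic energy at B3LYP-D3/TZVP in the gas phase (above the reactant as the data set optimised it on its own); a central transition state.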